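As drawn, the step is `c1ccc(S/[CH:2]=[CH:9]/[CH:4]=[CH2:8])cc1.C[C:7]#[C:6]C#N>>C[C:7]1=[C:6](C#N)[CH2:8][CH:4]=[CH:9][C@H:2]1Sc1ccccc1`. The open chain carries a phenylthio group on its end carbon C2, next to C9, while its other end, C8, is a bare methylene. On the alkyne, C7 bears a methyl group and C6 bears a cyano group. In the product the sulfur still sits on C2, now a ring carbon with one hydrogen, and the methyl and cyano groups stay on C7 and C6. The step drawn here, read from left to right, is a Diels-Alder reaction with an alkyne as the dienophile. C8-C6 and C2-C7 are the new bonds. C4-C9 rises to a double bond, while C8-C4 and C9-C2 each drop to a single bond. C6-C7, a triple bond on the left, is a double bond in the six-membered ring of the product.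

The saddle point and the minima on both sides were optimised at B3LYP-D3(BJ)/def2-SVP, and at the saddle point the reacting atoms form a ring of six atoms. Every other level in this discussion is a single point on those geometries. How high is the barrier at the level of the geometries, and what energy separates the two sides of the step? How far do those two numbers differ when other levels are applied to the same structures?

Unless something else is named, an energy here is an electronic energy at B3LYP-D3(BJ)/def2-SVP in the gas phase and a barrier is counted from the separated molecules. For this saddle point, the calculation finds a 17.3 kcal/mol barrier above the separated molecules, in electronic energy at B3LYP-D3(BJ)/def2-SVP in the gas phase. For the step as a whole, it returns a -65.9 kcal/mol reaction energy between the separate, relaxed molecules of the two sides, in electronic energy at B3LYP-D3(BJ)/def2-SVP in the gas phase.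

Three further levels remain. Two of them share one functional and differ in basis set, and the third shares its basis set with the second and has another functional.

The first of these single points yields a 21.5 kcal/mol barrier above the separated molecules, in electronic energy at M06-2X/6-311+G(d,p)//B3LYP-D3(BJ)/def2-SVP in the gas phase. For the two sides of the step it yields a -65.1 kcal/mol reaction energy between the separate, relaxed molecules of the two sides, in electronic energy at M06-2X/6-311+G(d,p)//B3LYP-D3(BJ)/def2-SVP in the gas phase. In electronic energy in the gas phase, the change from B3LYP-D3(BJ)/def2-SVP to M06-2X/6-311+G(d,p)//B3LYP-D3(BJ)/def2-SVP raises the barrier, counted from the separated molecules, by 4.2 kcal/mol.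

What does the second basis set give for the same functional? Next comes a 23.0 kcal/mol barrier above the separated molecules, in electronic energy at M06-2X/def2-TZVP//B3LYP-D3(BJ)/def2-SVP in the gas phase, and the two sides of the step are then separated by a -61.7 kcal/mol reaction energy between the separate, relaxed molecules of the two sides, in electronic energy at M06-2X/def2-TZVP//B3LYP-D3(BJ)/def2-SVP in the gas phase. In electronic energy in the gas phase, the change from B3LYP-D3(BJ)/def2-SVP to M06-2X/def2-TZVP//B3LYP-D3(BJ)/def2-SVP raises the barrier, counted from the separated molecules, by 5.7 kcal/mol.

And with that basis set kept and the other functional in place? This last single point yields a 23.5 kcal/mol barrier above the separated molecules, in electronic energy at ωB97M-V/def2-TZVP//B3LYP-D3(BJ)/def2-SVP in the gas phase. Its figure for the two sides of the step is a -65.8 kcal/mol reaction energy between the separate, relaxed molecules of the two sides, in electronic energy at ωB97M-V/def2-TZVP//B3LYP-D3(BJ)/def2-SVP in the gas phase. In electronic energy in the gas phase, the change from B3LYP-D3(BJ)/def2-SVP to ωB97M-V/def2-TZVP//B3LYP-D3(BJ)/def2-SVP raises the barrier, counted from the separated molecules, by 6.2 kcal/mol.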